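The hydrogen member: `C[c:4]1[n:10][n:11][cH:1][n:3][n:8]1.[CH2:7]=[CH2:9]>>C[C@@:4]12[N:10]=[N:11][C@@H:1]([N:3]=[N:8]1)[CH2:9][CH2:7]2`. The trifluoroacetyl member: `C[c:4]1[n:10][n:11][cH:1][n:3][n:8]1.O=C(C(F)(F)F)[CH:7]=[CH2:9]>>C[C@@:4]12[N:10]=[N:11][C@@H:1]([N:3]=[N:8]1)[CH2:9][C@H:7]2C(=O)C(F)(F)F`. One class holds both reactions shown: taken from left to right as drawn, either one is a Diels-Alder reaction of an azine with an alkene or allene.

Both reactions start from one and the same ring molecule: six ring atoms in the sequence C4, N10, N11, C1, N3, N8, with a methyl group on C4 and a hydrogen on C1. Its partner on the left-hand side is an alkene with the double bond C7-C9, and C9 is a methylene end in both members. The right-hand side of each reaction is a single bicyclic molecule. C4 and C1 are its bridgeheads, and three bridges of two atoms each connect them: N10 and N11, N8 and N3, C7 and C9. In both reactions C4-C7 forms and C1-C9 forms. No pair of atoms bonded on the left-hand side is parted on the right-hand side. C7-C9 drops to a single bond, as do C4-N8, C4-N10, N3-C1 and N11-C1, whereas N8-N3 and N10-N11 each rise to a double bond. The one group that is changed stands on C7: a hydrogen in the hydrogen member, the trifluoroacetyl group in the trifluoroacetyl member. It sits on an atom whose bonds change. On the left-hand side that atom is a carbon of the double bond, and on the right-hand side it is the bridge carbon bonded to C4 and C9.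

Two reaction energies within 1.0 kcal/mol of each other are too close to call; otherwise the more negative one is named as the lower; one definition serves both members: right-hand side less left-hand side, taken between the separate, relaxed molecules of the two sides; reactants and products keep their gas-phase structures, and the solvent model is applied to these in a single-point calculation; the four reaction energies are electronic energies, computed at B3LYP-D3(BJ)/def2-SVP. Taken in the gas phase, the reaction energy is -24.9 kcal/mol in the hydrogen member's case and -18.6 kcal/mol in the trifluoroacetyl member's: a difference of 6.3 kcal/mol, and the hydrogen member lies lower. In a conductor-like polarizable continuum model of acetonitrile the reaction energy of the hydrogen member is -24.8 kcal/mol and that of the trifluoroacetyl member -17.2 kcal/mol; the difference comes to 7.6 kcal/mol, and the lower value belongs to the hydrogen member. The difference, the trifluoroacetyl member's reaction energy less the hydrogen member's, is itself a reaction energy: that of a formal exchange, the trifluoroacetyl member's reaction run forwards and the hydrogen member's run backwards. Putting the conductor-like model of acetonitrile in place of the gas phase shifts the hydrogen member's reaction energy by +0.1 kcal/mol and the trifluoroacetyl member's by +1.4 kcal/mol; the difference was +6.3 kcal/mol and becomes +7.6 kcal/mol: a change of 1.3 kcal/mol. From 277 reactions of this class 319 pairs were formed and counted: the median shift of a reaction energy is 1.5 kcal/mol in size, the median change of a difference 0.7 kcal/mol; eight in ten differences change by 1.3 kcal/mol or less; ranking is possible in the gas phase for 233 pairs: in the conductor-like model of acetonitrile the ranking comes out the same in 207, opposite in none, too close to call in 26; this pair was itself counted for the class. On a further pair from this class, carry the difference in the gas phase over unchanged; eight times out of ten the difference in the conductor-like model of acetonitrile lies within 1.3 kcal/mol of that; the ranking is kept in 207 of 233 ranked pairs; one reaction energy alone shifts by 1.5 kcal/mol in the median, at least double the 0.7 kcal/mol of a difference; agreement between the two settings is counted; the accuracy of the continuum model is a separate matter. In this pair the difference changes by 1.3 kcal/mol, within the rule's 1.3 kcal/mol; and the hydrogen member keeps the lower reaction energy from the gas phase to the conductor-like model of acetonitrile.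

How often such an estimate holds was counted on some computed cases of the class; for further cases it may hold less often.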